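A: How high is the barrier in this step?

B: Take the drawing first. `[CoH:1]<-1(<-[P:5](C)(C)C)(<-[C-]#[O+])(<-[CH:2]([C@@H](CC(=O)c2ccc(cc2)OC)c2ccc(OC)cc2)=[CH2:4]1)<-[C-]#[O+]>>[Co:1](<-[C-]#[O+])(<-[C-]#[O+])(<-[P:5](C)(C)C)[CH2:4][CH2:2][C@H](c1ccc(OC)cc1)CC(c1ccc(OC)cc1)=O`

A: What sits on the metal?

B: Co1 holds the hydride H1 and the alkene C2-C4, whose C2 carries a branched chain with methoxyphenyl groups and a ketone. The ligands of Co1 at the start include trimethylphosphine and two carbon monoxide ligands. On Co1, P5 starts beside H1, and at the end it still stands beside H1.

A: What happens to them?

B: The drawing shows an insertion of an alkene into a cobalt-hydrogen bond that gives the linear alkyl. C2-H1 forms, and Co1-H1 and Co1-C2 pass into an agostic contact. The drawing omits it, but at the end H1 and C2 are still held by Co1, an agostic contact.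

A: And the method?

B: The neural network potential OrbMol v2 yielded both energies and geometries; OrbMol v2 was fitted to ωB97M-V/def2-TZVPD, and a small network taught at this level on like steps corrected energies and geometries alike. All three points were treated with paired spins, as a singlet.

A: What did the forecast say?

B: The forecaster was given the drawing, the kind of step, the method and a note on the starting form, and no number. The forecaster reasoned that the donating phosphine beside H1 enriched the metal, which strengthened back-donation into the alkene and readied the hydride a little to migrate, while it also added crowding near H1. It judged that the carbonyls kept the metal electrophilic enough for the alkene to accept the hydride, and it recalled that first-row hydride insertions run easily, with a weak metal-hydrogen bond and a spherical hydrogen orbital that bonds in several directions at once. It counted a penalty for turning the alkene into the plane of the metal-hydrogen bond, with some back-donation lost on the way. It saw a second penalty in sending H1 to C2, the substituted carbon with the bulky diaryl chain, while C4 stayed on the metal as the unhindered terminal end, and it reasoned that the chain had to swing away from the phosphine and the carbonyls, with the remote ketone and aryl rings adding little electronically. It therefore expected a modest barrier, above those of simple ethylene-type cases. It placed the saddle fairly early to middling on a mildly downhill path towards an agostic-type alkyl, with H1 only a little stretched from the metal and the contact from C2 to H1 still long.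

A: What did the calculation find?

B: Gas-phase electronic energy is meant, counted from the first minimum. The path passes through a saddle point 10.9 kcal/mol above the start. A single starting conformer stands behind the barrier. On the barrier the forecaster said 11.0 kcal/mol, which is 0.1 kcal/mol too high. The end lies at 0.2 kcal/mol against the start, which counts as level.

A: And the geometry?

B: C2-H1 is 1.64 Å at the saddle point and 1.17 Å in the second minimum. For C2-H1 at the saddle the guess was 1.70 Å, 0.06 Å too long. At the saddle point Co1-H1 stands at 1.49 Å; it is 1.47 Å in the first minimum and 1.74 Å in the second minimum. On Co1-H1 at the saddle the forecaster named 1.50 Å, which is 0.01 Å too long. Co1-C2 passes from 2.08 Å in the first minimum to 2.11 Å in the transition state and to 2.22 Å in the second minimum. In the first minimum C2-C4 is 1.40 Å, at the transition state 1.41 Å, in the second minimum 1.50 Å. Co1-C4 is 2.05 Å in the transition state and 1.96 Å in the second minimum. At the transition state the angle C4-Co1-H1 comes to 86°. At the saddle point the angle Co1-H1-C2 comes to 85°. The alkene starts turned across the bond from Co1 to H1 and has not fully lined up at the saddle point.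

A: What stays open?

B: Electronic energies contain no zero-point energy, and a hydrogen moves in this step. Forms with the ligands rearranged were not computed. No other reactive group of the molecule was tried. Which carbon ends on cobalt was set by the drawing and not found by the calculation.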